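What can be read from `CO[C:1]([O:6][C@H:7](C1CCC1)[CH:8]=[CH2:5])=[CH2:9]` before any energy is known? C1 bears a methoxy group, the ether oxygen O6 and the methylene end C9. C7 bears a cyclobutyl ring and the vinyl group made of C8 and C5. On the way to `CO[C:1](=[O:6])[CH2:9][CH2:5]/[CH:8]=[CH:7]/C1CCC1` the bond C9-C5 forms and O6-C7 breaks. C1-O6 rises to a double bond, and so does C7-C8. C9-C1 drops to a single bond, and so does C8-C5. The reacting atoms form a ring of six at the saddle point, in the boat shape.

How high should this lie? The forecaster reasoned that the methoxy group on C1 would support positive character there as the carbon-oxygen bond loosens, which it thought should bring the barrier below that of a plain allyl vinyl ether. It thought that the cyclobutyl group on C7 would help the breaking bond as well. The forecaster expected the boat to cost somewhat more than a chair. For the reaction energy, the forecaster argued that trading a carbon-oxygen single bond and a carbon-carbon double bond for a carbon-carbon single bond and a carbonyl group should release much energy.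

A number needs its convention: the level is ωB97M-V/def2-TZVP//B3LYP-D3(BJ)/def2-SVP in the gas phase and the energies are given in electronic energy, unless something else is named; a barrier is counted from the reactant at its lowest located minimum. With that fixed, the saddle point stands at a barrier of 26.0 kcal/mol in electronic energy above the reactant at its lowest located minimum at ωB97M-V/def2-TZVP//B3LYP-D3(BJ)/def2-SVP in the gas phase. On the barrier, the blind forecast of 27.0 kcal/mol for the barrier in electronic energy above the reactant at its lowest located minimum at ωB97M-V/def2-TZVP//B3LYP-D3(BJ)/def2-SVP in the gas phase lies 1.0 kcal/mol over the calculated value and counts as a hit. The two sides are separated by a -35.4 kcal/mol reaction energy in electronic energy between the separate, relaxed molecules of the two sides at ωB97M-V/def2-TZVP//B3LYP-D3(BJ)/def2-SVP in the gas phase. The blind forecast of -24.0 kcal/mol for the reaction energy in electronic energy between the separate, relaxed molecules of the two sides at ωB97M-V/def2-TZVP//B3LYP-D3(BJ)/def2-SVP in the gas phase lies 11.4 kcal/mol over the calculated value.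

Which kind of energy is meant? Zero-point energy is the vibrational energy that a molecule keeps even in its lowest vibrational state. Including it, the calculation has a barrier of 24.4 kcal/mol in electronic energy with zero-point energy above the reactant at its lowest located minimum at ωB97M-V/def2-TZVP//B3LYP-D3(BJ)/def2-SVP in the gas phase. Next comes a barrier of 24.2 kcal/mol in enthalpy above the reactant at its lowest located minimum at ωB97M-V/def2-TZVP//B3LYP-D3(BJ)/def2-SVP in the gas phase. Then comes a barrier of 24.9 kcal/mol in free energy (harmonic, 1 atm) above the reactant at its lowest located minimum at ωB97M-V/def2-TZVP//B3LYP-D3(BJ)/def2-SVP in the gas phase. Treating the low modes differently yields a barrier of 24.6 kcal/mol in free energy (low modes after Grimme, 1 atm) above the reactant at its lowest located minimum at ωB97M-V/def2-TZVP//B3LYP-D3(BJ)/def2-SVP in the gas phase. The other standard state leaves a barrier of 24.9 kcal/mol in free energy (harmonic, 1 M) above the reactant at its lowest located minimum at ωB97M-V/def2-TZVP//B3LYP-D3(BJ)/def2-SVP in the gas phase.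

What do other levels say for the same geometries? Side by side, keeping the structures of the saddle point and of the minima on both sides as B3LYP-D3(BJ)/def2-SVP gave them, the barrier in electronic energy above the reactant at its lowest located minimum in the gas phase is 20.8 kcal/mol at B3LYP-D3(BJ)/def2-SVP, 20.5 kcal/mol at B3LYP/6-31G(d), 18.5 kcal/mol at B3LYP-D3(BJ)/def2-TZVP, 27.4 kcal/mol at ωB97X-D/def2-SVP and 26.0 kcal/mol at ωB97M-V/def2-TZVP. Against the geometry's own level, going from B3LYP-D3(BJ)/def2-SVP to ωB97X-D/def2-SVP//B3LYP-D3(BJ)/def2-SVP, in electronic energy in the gas phase, raises the barrier, counted from the reactant at its lowest located minimum, by 6.6 kcal/mol. With the other basis, going from B3LYP-D3(BJ)/def2-SVP to B3LYP-D3(BJ)/def2-TZVP//B3LYP-D3(BJ)/def2-SVP, in electronic energy in the gas phase, lowers the barrier, counted from the reactant at its lowest located minimum, by 2.2 kcal/mol.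

And a surrounding medium? For toluene, going from the gas phase to the SMD (solvation model based on density) continuum model of toluene at B3LYP-D3(BJ)/def2-SVP, in electronic energy, moves the barrier, counted from the reactant at its lowest located minimum, by 0.7 kcal/mol, which counts as about the same. For acetonitrile, going from the gas phase to a conductor-like polarizable continuum model of acetonitrile at B3LYP-D3(BJ)/def2-SVP, in electronic energy, lowers the barrier, counted from the reactant at its lowest located minimum, by 1.3 kcal/mol.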